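The question: how high is the barrier of the step `C[B:1](c1ccc(Cl)cc1)[CH2:7][C:2]#[N:5]>>C[B:1](c1ccc(Cl)cc1)[N:5]=[C:2]=[CH2:7]`, and what does that figure depend on?

As drawn, B1 carries a methyl group and a para-chlorophenyl ring. It is also bonded to the methylene carbon C7, and C7 is joined to the cyano group through C2. In the product, B1 keeps both of its other groups and is bonded to N5. The B1-N5 bond forms and the B1-C7 bond breaks; C7-C2 rises to a double bond and C2-N5 drops to a double bond. As drawn, from left to right, this step is a 1,3 shift of boron from carbon to nitrogen in alpha-boryl nitriles.

The forecaster reasoned that the empty p orbital on boron would stabilise the migrating boron throughout the shift. It expected the main cost to be geometric. Bending the linear cyano group far enough for boron to reach nitrogen should cost energy. The forecaster judged the height of the barrier from these two effects. For the reaction energy, the forecaster reasoned that the boron-nitrogen bond would be the stronger of the two bonds traded. It expected extra stabilisation from nitrogen lone-pair donation into the empty boron orbital. Some of the stability of the triple bond should be given up against that, and the forecaster concluded that these effects would roughly cancel in the product's favour.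

For the numbers that settle this, energies are given in electronic energy at ωB97M-V/def2-TZVP//B3LYP-D3(BJ)/def2-SVP in the gas phase and a barrier is counted from the reactant at its lowest located minimum, unless something else is named. The calculation gives the saddle point a 26.9 kcal/mol barrier in electronic energy above the reactant at its lowest located minimum at ωB97M-V/def2-TZVP//B3LYP-D3(BJ)/def2-SVP in the gas phase. The blind forecast of 22.0 kcal/mol for the barrier in electronic energy above the reactant at its lowest located minimum at ωB97M-V/def2-TZVP//B3LYP-D3(BJ)/def2-SVP in the gas phase turned out 4.9 kcal/mol too low.

The minimum at the reactant end of the path is a starting point of its own, and from there the saddle point stands at a 26.9 kcal/mol barrier in electronic energy above the minimum at the reactant end of the path at ωB97M-V/def2-TZVP//B3LYP-D3(BJ)/def2-SVP in the gas phase.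

Next comes the level of theory: keeping the structures of the saddle point and of the minima on both sides as B3LYP-D3(BJ)/def2-SVP gave them, the barrier in electronic energy above the reactant at its lowest located minimum in the gas phase is 27.7 kcal/mol at B3LYP-D3(BJ)/def2-SVP, 29.1 kcal/mol at ωB97X-D/6-311+G(d,p), 27.3 kcal/mol at ωB97X-D/def2-SVP and 26.9 kcal/mol at ωB97M-V/def2-TZVP. Written as a shift, with B3LYP-D3(BJ)/def2-SVP as the reference, ωB97X-D/6-311+G(d,p)//B3LYP-D3(BJ)/def2-SVP gives a barrier, counted from the reactant at its lowest located minimum, that is 1.4 kcal/mol higher, in electronic energy in the gas phase. The remaining comparison runs the same way: with B3LYP-D3(BJ)/def2-SVP as the reference, ωB97X-D/def2-SVP//B3LYP-D3(BJ)/def2-SVP moves the barrier, counted from the reactant at its lowest located minimum, by no more than 0.4 kcal/mol, in electronic energy in the gas phase: the two values count as about the same.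

Two solvents, each under two continuum models, come last. The first solvent appears in both models: at B3LYP-D3(BJ)/def2-SVP, in electronic energy, a conductor-like polarizable continuum model of acetonitrile in place of the gas phase raises the barrier, counted from the reactant at its lowest located minimum, by 2.4 kcal/mol, and at B3LYP-D3(BJ)/def2-SVP, in electronic energy, the SMD (solvation model based on density) continuum model of acetonitrile in place of the gas phase raises the barrier, counted from the reactant at its lowest located minimum, by 2.2 kcal/mol. The second solvent is treated likewise: at B3LYP-D3(BJ)/def2-SVP, in electronic energy, a conductor-like polarizable continuum model of toluene in place of the gas phase raises the barrier, counted from the reactant at its lowest located minimum, by 1.3 kcal/mol, and at B3LYP-D3(BJ)/def2-SVP, in electronic energy, the SMD (solvation model based on density) continuum model of toluene in place of the gas phase moves the barrier, counted from the reactant at its lowest located minimum, by 0.7 kcal/mol: the two values count as about the same.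

The step leads to a reaction energy of -0.6 kcal/mol in electronic energy between the reactant and the product, each at its lowest located minimum at ωB97M-V/def2-TZVP//B3LYP-D3(BJ)/def2-SVP in the gas phase. The blind forecast of -3.0 kcal/mol for the reaction energy in electronic energy between the reactant and the product, each at its lowest located minimum at ωB97M-V/def2-TZVP//B3LYP-D3(BJ)/def2-SVP in the gas phase turned out 2.4 kcal/mol too low. The path carries a reaction energy of -0.5 kcal/mol in electronic energy between the minima at the two ends of the path at ωB97M-V/def2-TZVP//B3LYP-D3(BJ)/def2-SVP in the gas phase. The same two minima give a reaction energy of -7.5 kcal/mol in electronic energy between the minima at the two ends of the path at B3LYP-D3(BJ)/def2-SVP in the gas phase.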